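I start with what the drawing gives me. In `Br[C:4]#[N+:2][O-:6]` bromine sits on C4, C4 is bonded to N2, and N2 carries O6. That is a chain of three heavy atoms, with a carbon at one end and an oxygen at the other. In `CC(=O)[C:7](C)=[CH2:1]` the double bond joins C7 to C1. C7 carries a methyl group and an acetyl group. C1 is a plain methylene end. So one alkene carbon carries two groups and the other carries none.

Each molecule offers two ends, so I can pair them in two ways. I write both down. One pairing: `Br[C:4]#[N+:2][O-:6].CC(=O)[C:7](C)=[CH2:1]>>CC(=O)[C@@:7]1(C)[C:4](Br)=[N:2][O:6][CH2:1]1`. C4-C7 forms and O6-C1 forms. The product is `CC(=O)[C@:7]1(C)[CH2:1][O:6][N:2]=[C:4]1Br`. C7 ends up bonded to the carbon C4, and I name this the substituted carbon at carbon path. The other pairing: `Br[C:4]#[N+:2][O-:6].CC(=O)[C:7](C)=[CH2:1]>>CC(=O)[C@@:7]1(C)[O:6][N:2]=[C:4](Br)[CH2:1]1`. C4-C1 forms and O6-C7 forms. The product is `CC(=O)[C@:7]1(C)[CH2:1][C:4](Br)=[N:2][O:6]1`. C7 ends up bonded to O6, and I name this the substituted carbon at oxygen path. Both products hold a five-membered ring. On each path C7-C1 drops to a single bond, and C4-N2 drops from a triple to a double bond. Bromine stays on C4, and the methyl and acetyl groups stay on C7.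

What would one expect from the structures alone? The forecaster reasoned that a bond from C7 to C4 would press a fully substituted carbon against the bromine-bearing carbon. The forecaster thought that O6 would be a small partner for C7, and that C1 could reach C4 with ease. The forecaster argued that the acetyl group would put the largest orbital coefficient on C1. It reasoned that the methyl group would push density toward C1. It reasoned that bromine would make the vacant orbital on C4 the one that mattered most. The forecaster expected that the best overlap would pair C4 with C1 and O6 with C7. The forecaster expected that the path with C7 bonded to oxygen would have the lower barrier. The forecaster guessed a size for the gap as well.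

I turn to the energies. The level is ωB97M-V/def2-TZVP//B3LYP-D3(BJ)/def2-SVP in the gas phase, the energies are given in electronic energy and a barrier is counted from the separated molecules, unless something else is named. On the direction of the gap: the blind forecast that the substituted carbon at oxygen path would have the lower barrier holds: the barrier in electronic energy above the separated molecules at ωB97M-V/def2-TZVP//B3LYP-D3(BJ)/def2-SVP in the gas phase on the substituted carbon at carbon path, 12.1 kcal/mol, is higher than that on the substituted carbon at oxygen path, 8.0 kcal/mol. The blind forecast of 3.0 kcal/mol for the gap by which the substituted carbon at oxygen path would lie below the other, both barriers taken in electronic energy above the separated molecules at ωB97M-V/def2-TZVP//B3LYP-D3(BJ)/def2-SVP in the gas phase, came out 1.1 kcal/mol too small, which counts as a hit.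

Now I walk each path to its saddle point. The reacting atoms form a ring of five atoms on both, with the carbonyl group on C7 s-cis. I take the substituted carbon at carbon path. Its saddle point shows C4-C7 at 2.33 Å and O6-C1 at 2.24 Å at the transition state of the substituted carbon at carbon path. I take the substituted carbon at oxygen path next. Here the saddle point shows C4-C1 at 2.25 Å and O6-C7 at 2.53 Å at the transition state of the substituted carbon at oxygen path.

Now I commit to the comparison. The substituted carbon at oxygen path is favoured over the substituted carbon at carbon path, of the paths computed, and the barrier in electronic energy above the separated molecules at ωB97M-V/def2-TZVP//B3LYP-D3(BJ)/def2-SVP in the gas phase of the substituted carbon at carbon path lies 4.1 kcal/mol above that of the substituted carbon at oxygen path.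

What separates the two saddle points? I need a measure of progress for that. Bond orders are Wiberg bond orders in the IAO basis, at B3LYP-D3(BJ)/def2-SVP. On how far the forming bonds have come, the mean share of their change in bond order that the two forming bonds have made at the transition state of the substituted carbon at oxygen path, 20%, and that at the transition state of the substituted carbon at carbon path, 25%, are about the same. The transition state is early in both paths. Next I ask how evenly the two bonds form. The synchronicity at the transition state of the substituted carbon at oxygen path, 0.73, is smaller than that at the transition state of the substituted carbon at carbon path, 0.96. I look closer at one saddle point. At the transition state of the substituted carbon at carbon path, O6-C1 and C4-C7 are about equally far along.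

The products remain. The reaction energy in electronic energy between the separate, relaxed molecules of the two sides at ωB97M-V/def2-TZVP//B3LYP-D3(BJ)/def2-SVP in the gas phase on the substituted carbon at carbon path, -54.3 kcal/mol, is higher than that on the substituted carbon at oxygen path, -58.8 kcal/mol. One more pair of barriers is left to set down. The barrier in electronic energy above the separated molecules at B3LYP-D3(BJ)/def2-SVP in the gas phase on the substituted carbon at carbon path, 6.8 kcal/mol, is higher than that on the substituted carbon at oxygen path, 2.7 kcal/mol.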